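The groups on the reacting atoms can be read from the drawing: `COC(=O)C[c:10]1[n:3][n:6][cH:7][n:1][n:4]1.C[C:2]#[CH:5]>>COC(=O)C[C@:10]12[N:3]=[N:6][C@H:7]([N:1]=[N:4]1)[CH:5]=[C:2]2C`.

The step drawn here, read from left to right, is a Diels-Alder reaction of an azine with an alkyne.

What sits on the reacting carbons? The azine is a six-membered ring of four nitrogen atoms and two carbon atoms. C10 carries a methylene group that leads on to a methyl ester, and its ring neighbours are N3 and N4. C7 carries a hydrogen, and its ring neighbours are N6 and N1. The alkyne is propyne: C2 carries a methyl group and C5 a hydrogen.

Which new bonds join the two molecules? C10-C2 forms between the two carbons that carry carbon groups, and C7-C5 forms between the two that carry hydrogen.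

What becomes of the bonds already there? C2-C5 is a triple bond in the alkyne and a double bond in the product. C10-N3, C10-N4, C7-N1 and N6-C7 each drop to a single bond. N3-N6 rises to a double bond, and so does N4-N1.

What is the product's skeleton? C10 and C7 are linked by three bridges of two atoms each: N3 and N6, N4 and N1, C2 and C5.

Every barrier here is an electronic energy at B3LYP-D3(BJ)/def2-SVP; a barrier is counted from the separated molecules; every structure stays as optimised in the gas phase; a solvent model changes the energy alone.

In a conductor-like polarizable continuum model of acetonitrile this step's barrier is 14.1 kcal/mol; in the SMD (solvation model based on density) continuum model of acetonitrile it is 15.6 kcal/mol: the change of model shifts the barrier by +1.5 kcal/mol.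

Taking the 57 counted steps of the class together, the same change of model shifts the barrier by +2.0 kcal/mol in the median, and by +1.4 kcal/mol to +2.5 kcal/mol in eight of ten; this step belongs to those counted and lies within that span.

Turning to a further step of this class, the estimate of the barrier in the SMD model of acetonitrile is the value in the conductor-like model of acetonitrile plus 2.0 kcal/mol; that estimate has a margin of 0.6 kcal/mol, the span's greatest distance from the median; that margin is on the change of model alone.

With this step's own numbers the rule reads 14.1 kcal/mol plus 2.0 kcal/mol, or 16.1 kcal/mol, while the SMD model of acetonitrile gives 15.6 kcal/mol; the two lie 0.5 kcal/mol apart, inside the margin; the barrier in the conductor-like model of acetonitrile, left as it is, lies 1.5 kcal/mol from the value computed in the SMD model of acetonitrile.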